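In `c1ccc(-[c:1]2nc[cH:7][n:3][n:2]2)cc1.Br[C:4]#[CH:6]>>Br[c:4]1[cH:7]cn[c:1](-c2ccccc2)[cH:6]1.[N:3]#[N:2]`, C1-C6 and C7-C4 have to be made and C1-N2 and N3-C7 have to be broken: how high is the barrier of this step, and what margin belongs on a further step of its class?

As drawn, from left to right, this step is a Diels-Alder reaction of a triazine or pyridazine with an alkyne in which dinitrogen leaves in the same kinetic step. From the saddle point the path followed at this level leads down to the aromatic ring and dinitrogen and passes the bicyclic adduct's geometry without stopping at a minimum.

The six-membered ring of `c1ccc(-[c:1]2nc[cH:7][n:3][n:2]2)cc1` is a triazine with three nitrogen atoms: N2 and N3 are bonded to each other, and the third nitrogen carries no label. C1 lies between N2 and that third nitrogen and bears the phenyl group. C7 lies between N3 and the ring's unlabelled carbon and bears a hydrogen. C1 and C7 stand para to each other, and these two carbons are the ring's reacting atoms. The partner `[CH:6]#[C:4]Br` is bromoacetylene, an alkyne of two carbons joined by a triple bond: C4 bears the bromine and C6 a hydrogen. As drawn, the hydrogen end of the alkyne joins the phenyl-bearing C1, and the bromine end joins C7. N2 and N3 leave the ring as dinitrogen, `N#N`. The other product, `Br[c:4]1[cH:7]cn[c:1](-c2ccccc2)[cH:6]1`, is a pyridine: its new six-membered ring holds one nitrogen, and C6 and C4 now link C1 to C7. In this ring C1 bears the phenyl group, C4 the bromine, and C6 and C7 a hydrogen each.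

One level throughout, B3LYP-D3(BJ)/def2-SVP, gas phase, geometries and harmonic frequencies included; in this class two molecules meet at the saddle point; each barrier is taken from the separated molecules. To the electronic barrier is added the change in zero-point energy, the energy that a molecule's vibrations keep even at absolute zero. For this step the calculation gives 20.8 kcal/mol in electronic energy and 21.2 kcal/mol with zero-point energy: its correction is +0.4 kcal/mol. Four in five of 40 counted steps of the class show a correction from +0.4 kcal/mol to +1.1 kcal/mol, median +0.7 kcal/mol; this step's correction lies at the lower end of that range. A margin of 0.4 kcal/mol around the electronic barrier plus 0.7 kcal/mol took in at least four in five of these steps: keep it for a further step. Here: 20.8 kcal/mol plus 0.7 kcal/mol makes 21.5 kcal/mol, against 21.2 kcal/mol computed: 0.3 kcal/mol apart, inside the margin.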